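`COC(=O)[CH-:2][S@@+:1](C)[CH2:4][C:5](c1ccoc1)=[CH2:7]>>COC(=O)[C@@H:2]([CH2:7][C:5](c1ccoc1)=[CH2:4])[S:1]C`

`COC(=O)[CH-:2][S@@+:1](C)[CH2:4][C:5](OC)=[CH2:7]>>COC(=O)[C@@H:2]([CH2:7][C:5](OC)=[CH2:4])[S:1]C`

The two reactions shown share their class: either one, taken from left to right as drawn, is a [2,3]-sigmatropic rearrangement of an allylic sulfonium or ammonium ylide.

The single change between the two structures is the group on C5: a 3-furyl group in the 3-furyl member, a methoxy group in the methoxy member. The 3-furyl group is bonded through a carbon of its five-membered ring, which holds one oxygen atom; the methoxy group is bonded through its oxygen atom. Each left-hand side is an ylide with two formal charges. S1 carries the positive charge and bears a methyl group, C2 and C4; C2 carries the negative charge and bears one hydrogen and the ester group. C4 is a methylene linked to C5, and C5 is double-bonded to the terminal methylene C7. Each right-hand side has no formal charges: S1 is the sulfur of a sulfide, bearing the methyl group and C2. In both reactions C7-C2 forms and C4-S1 breaks. C5-C4 rises to a double bond and C7-C5 drops to a single bond, so C4 is the terminal methylene on the right-hand side and C7 links C5 to C2. The drawn stereocentre is S1 on the left-hand side and C2 on the right-hand side. On each side the changed group is bonded directly to C5, the atom shared by C5-C4 and C7-C5. C4 and C7 are the neighbours of C5, and S1 and C2 lie further off from the group.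

A difference of 1.0 kcal/mol or less is too close to call; above that, the lower reaction energy is the more negative or less positive one; in the solvent model no structure is relaxed again: reactants and products stand as optimised in the gas phase; what is compared throughout is the electronic reaction energy at B3LYP-D3(BJ)/def2-SVP; for both members the reaction energy is taken between the reactant and the product, each at its lowest located minimum, right-hand side less left-hand side.

In the gas phase, -35.8 kcal/mol is computed as the reaction energy of the 3-furyl member, -38.5 kcal/mol as that of the methoxy member: a difference of 2.7 kcal/mol, and the methoxy member lies lower.

The reaction energies in a conductor-like polarizable continuum model of toluene are -35.8 kcal/mol (the 3-furyl member) and -37.8 kcal/mol (the methoxy member): a difference of 2.0 kcal/mol, and the methoxy member lies lower.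

Subtracting the 3-furyl member's reaction energy from the methoxy member's gives the energy of a formal exchange: the methoxy member's reaction forwards, the 3-furyl member's backwards.

Between the gas phase and the conductor-like model of toluene the shifts in reaction energy are 0.0 kcal/mol for the 3-furyl member, +0.7 kcal/mol for the methoxy member; the difference was -2.7 kcal/mol and becomes -2.0 kcal/mol: a change of 0.7 kcal/mol.

For this class the count runs over 32 pairs, which draw on 41 reactions: the median shift of a reaction energy is 0.7 kcal/mol in size, the median change of a difference 0.3 kcal/mol; eight in ten differences change by 1.4 kcal/mol or less; ranking is possible in the gas phase for 12 pairs: in the conductor-like model of toluene the ranking comes out the same in 12, opposite in none, too close to call in none; the pairs counted for the class include this pair.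

If a further pair from the class is to be judged, the difference in the gas phase is kept as the estimate in the conductor-like model of toluene, with 1.4 kcal/mol either way covering eight cases out of ten; the lower member stays the lower in 12 of 12 pairs that can be ranked; for a single reaction energy the median shift is 0.7 kcal/mol: at least twice a difference's 0.3 kcal/mol; whether the continuum model is right in itself, these counts do not say.

This pair's own difference changes by 0.7 kcal/mol between the two settings, within the rule's 1.4 kcal/mol; the methoxy member stays the lower member, in the gas phase and in the conductor-like model of toluene.

How often such an estimate holds was counted on some computed cases of the class; for further cases it may hold less often.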